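The cyanomethyl member: `C[C@@H:5]1[CH2:2][C:3](CC#N)=[N:8]1>>C/[CH:5]=[N:8]/[C:3](CC#N)=[CH2:2]`. The 3-pyridyl member: `C[C@@H:5]1[CH2:2][C:3](c2cccnc2)=[N:8]1>>C/[CH:5]=[N:8]/[C:3](c1cccnc1)=[CH2:2]`. Taken from left to right as drawn, the one reaction is a four-electron ring opening of a 1-azetine and so is the other.

The single change between the two structures is the group on C3: a cyanomethyl group in the cyanomethyl member, a 3-pyridyl group in the 3-pyridyl member. Left-hand side, both members: a four-membered ring holding one nitrogen atom. Its atoms run C2, C3, N8, C5, and C2-C5 closes it, with C3 doubly bonded to N8 and a methyl group on C5. Right-hand side, both members: an open chain, no four-membered ring left. C2 is now a methylene end, C3 bears it through a double bond, N8 links C3 to C5, and C5 carries the methyl group and one hydrogen. Bond by bond, written once: C2-C5 breaks. C2-C3 rises to a double bond. N8-C5 rises to a double bond. C3-N8 drops to a single bond. No new bond joins two atoms that were unbonded on the left. The varied group sits directly on an atom whose bonds change, on both sides: in the ring and in the chain, C3 is bonded to both C2 and N8. From C3, C5 is reached through N8 on each side.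

At neither level is a structure relaxed again: reactants and products stand as optimised at B3LYP-D3(BJ)/def2-SVP; one definition serves both members: right-hand side less left-hand side, taken between the reactant and the product, each at its lowest located minimum; neither the kind of energy nor the medium changes: each number is an electronic reaction energy in the gas phase; lower means more negative or less positive, and a lower member is named only where the two differ by more than 1.0 kcal/mol. For the reaction energy at M06-2X/def2-TZVP the calculation returns -5.5 kcal/mol for the cyanomethyl member and -2.5 kcal/mol for the 3-pyridyl member, so that the cyanomethyl member lies 3.0 kcal/mol lower. The reaction energies at ωB97M-V/def2-TZVP are -3.7 kcal/mol (the cyanomethyl member) and -0.8 kcal/mol (the 3-pyridyl member): a difference of 2.9 kcal/mol, and the cyanomethyl member lies lower. Run the 3-pyridyl member's reaction forwards and the cyanomethyl member's backwards, on paper: the energy of that exchange is the 3-pyridyl member's reaction energy less the cyanomethyl member's. The step from M06-2X/def2-TZVP to ωB97M-V/def2-TZVP changes the reaction energy of the cyanomethyl member by +1.8 kcal/mol and that of the 3-pyridyl member by +1.7 kcal/mol; the difference was +3.0 kcal/mol and becomes +2.9 kcal/mol: a change of 0.1 kcal/mol. The count for this class covers 399 pairs built from 336 reactions: a pair's difference changes by a median of 0.2 kcal/mol, against 2.1 kcal/mol for a reaction energy alone, both as sizes; in eight pairs out of ten the change is 0.6 kcal/mol or less; a lower member can be named at M06-2X/def2-TZVP in 296 pairs: at ωB97M-V/def2-TZVP the same member is lower in 273, the other in none, and the call is too close in 23; that count includes this pair. Looking ahead to the next pair of this class, no correction is applied: the difference at M06-2X/def2-TZVP is taken over at ωB97M-V/def2-TZVP, and eight times out of ten that misses by 0.6 kcal/mol or less; of the 296 ranked pairs the ranking survives in 273; single reaction energies are shifted at least twice as much, 2.1 kcal/mol against 0.2 kcal/mol in the median; the counts compare one setting with the other and give no verdict on either level. This pair's own difference changes by 0.1 kcal/mol between the two settings, within the rule's 0.6 kcal/mol; the ranking is the same both times: the cyanomethyl member lies lower at M06-2X/def2-TZVP and at ωB97M-V/def2-TZVP.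

How often such an estimate holds was counted on some computed cases of the class; for further cases it may hold less often.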